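`CCCCC[S@@H+:6][SiH2-:4]>>CCCCC[S:6][SiH3:4]`

`COc1cccc(CC[S@@H+:6][SiH2-:4])c1>>COc1cccc(CC[S:6][SiH3:4])c1`

The two reactions drawn here belong to one class: read from left to right, each is a shift of a hydrogen from sulfur to silicon in the Lewis adduct of a silylene with a single thiol molecule, the second half of the insertion into the S-H bond, computed in the gas phase.

The single change between the two structures is the group at the end of the side chain: the propyl member carries a propyl group there, and the 3-methoxyphenyl member carries a 3-methoxyphenyl group, a six-membered aromatic ring with a methoxy group at its third position. In each reactant, that group stands on a chain of two methylene carbons, and the other end of this chain is bonded to S6. The changed group thus sits further off from the reacting atoms: it stands on neither S6, Si4 nor H6, and the two methylene carbons lie between it and S6. In the propyl member, these two carbons and the propyl group form one unbranched chain of five carbons. Each reactant has S6 bonded to that chain, to Si4 and to H6, with a formal positive charge on S6. Si4 bears two hydrogens and a formal negative charge. In both reactions, the Si4-H6 bond forms and the S6-H6 bond breaks, which carries H6 from sulfur to silicon. Si4-S6 is drawn as a single bond on both sides. Each product is a neutral sulfide: S6 is bonded to the chain and to Si4, which bears three hydrogens.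

One set of geometries, from the gas phase, serves both media; either member's barrier starts from the reactant at its lowest located minimum; electronic energy and the level B3LYP-D3(BJ)/def2-SVP apply to every barrier here; gaps of 1.0 kcal/mol or less are left uncalled.

The propyl member's barrier stands at 16.4 kcal/mol and the 3-methoxyphenyl member's at 16.1 kcal/mol in the gas phase, a gap of 0.3 kcal/mol: too close to call.

In a conductor-like polarizable continuum model of acetonitrile, the propyl member has a barrier of 20.9 kcal/mol and the 3-methoxyphenyl member one of 19.8 kcal/mol: the two lie 1.1 kcal/mol apart, and the 3-methoxyphenyl member has the lower barrier.

With the change of medium the propyl member's barrier moves by +4.5 kcal/mol and the 3-methoxyphenyl member's by +3.7 kcal/mol: the gap (the 3-methoxyphenyl member's barrier less the propyl member's) goes from -0.3 kcal/mol to -1.1 kcal/mol and so moves by 0.8 kcal/mol.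

Among 123 counted pairs that 117 reactions of the class form, a gap moves by 0.5 kcal/mol in the median where a barrier moves by 4.0 kcal/mol (sizes alone), and by 0.9 kcal/mol or less in eight pairs of ten; where the gap is called in the gas phase, in 50 pairs, the order holds in the conductor-like model of acetonitrile in 31, turns in none and is too close to call in 19; this pair is one of those counted.

For a further pair of this class, the estimate of the gap in the conductor-like model of acetonitrile is the gap in the gas phase, to within 0.9 kcal/mol in eight cases of ten; a barrier by itself moves by 4.0 kcal/mol in the median, at least twice as far as a gap (0.5 kcal/mol); none of these numbers says how accurate the continuum model is.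

Worked on this pair: a move of 0.8 kcal/mol, within the allowance of 0.9 kcal/mol; in the gas phase the two are too close to call; in the conductor-like model of acetonitrile the 3-methoxyphenyl member has the lower barrier.

How often such an estimate holds was counted on some computed cases of the class; for further cases it may hold less often.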